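Begin at the reactant end of the path, before any bond has started to change. The step as drawn is `COC[C:9]1=[CH:1][C@@H:6](C)[S:8](=O)(=O)[CH2:4]1>>COC[C:9](/[CH:1]=[CH:6]\C)=[CH2:4].O=[S:8]=O`. As drawn, from left to right, this step is a cheletropic loss of sulfur dioxide from a 3-sulfolene to a diene.

What do you have in front of you at that end? One molecule, `COC[C:9]1=[CH:1][C@@H:6](C)[S:8](=O)(=O)[CH2:4]1`, built on a five-membered ring. Walk round the ring: S8, C4, C9, C1, C6, and back to S8. S8 carries two oxygens, each drawn with a double bond to sulfur, and it is the one heteroatom in the ring. C4 is a methylene group standing between S8 and C9. C9 and C1 share the ring's one carbon-carbon double bond.

What sits on the reacting atoms? C9 bears the methoxymethyl side chain, a methylene carbon joined to the oxygen of a methoxy group. C1 bears one hydrogen. C6 bears one hydrogen and a methyl group, and it is the one stereocentre of the ring as drawn. So the two carbons on sulfur differ: C4 has two hydrogens, C6 a hydrogen and a methyl group.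

What has to happen to reach the other end? Look at S8. C6-S8 breaks. C4-S8 breaks. Sulfur leaves the ring with its two oxygens, as `O=S=O`. Does a new bond form between atoms that start apart? None does: C4, C9, C1 and C6 stay joined as one chain. The change among them lies in the orders of their bonds. C6-C1 rises to a double bond. C9-C4 rises to a double bond. C1-C9 drops to a single bond.

And what do you hold at the product end, beside the sulfur dioxide? The open-chain diene `[CH2:4]=[C:9](/[CH:1]=[CH:6]\C)COC`. Read it from its methylene end: C4 is now a terminal methylene, double-bonded to C9. C9 still bears the methoxymethyl side chain. C1 and C6 each hold one hydrogen, and C6 keeps the methyl group. The double bond C6-C1 is drawn cis, with C9 and the methyl group on the same side. C6 is no longer a stereocentre as drawn.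

How far a bond has come means the share that it has made of its change in Wiberg bond order between the path's two ends; energies are electronic, at B3LYP-D3(BJ)/def2-SVP, in the gas phase, counted from the minimum at the reactant end of the path. 20.5 kcal/mol is the barrier, -0.2 kcal/mol the reaction energy. The saddle point has C6-S8 at 2.42 Å (bond order 0.29) and C4-S8 at 2.27 Å (bond order 0.37). On the mean the two breaking bonds have come 58% of their way at the saddle point; the 408 steps of its class computed alike show a median of 54%, eight of ten between 50% and 58%: this step lies at the upper edge of that span, within a point of its end. These steps split at their median reaction energy, +1.1 kcal/mol: the half with the lower reaction energies has its saddle points at a median of 54%, the other half at 55%: within a point of each other: in this class the two halves do not part; this step is of the half with the lower reaction energies. Three classes computed alike, in the order of their median reaction energies, each with that median and with the median of how far the bonds have come at its saddle points: 222 steps of the kind a diimide reduction of an alkene: -71.4 kcal/mol, 21%; 32 steps of the kind a cycloreversion of a primary ozonide to a carbonyl oxide and a carbonyl compound: -10.1 kcal/mol, 54%; this step's own class, 408 steps: +1.1 kcal/mol, 54%. Within 4 points of the median of this step's class: there lie eight of ten or more of its steps, and so much a next step of the class has to allow for. On the same geometries the more reliable ωB97M-V/def2-TZVP gives this step a barrier of 36.5 kcal/mol and a reaction energy of +14.2 kcal/mol. In electronic energy the step is therefore uphill, not downhill. At ωB97M-V/def2-TZVP the median reaction energy for this step's class would be about +14 kcal/mol in place of +1.1 kcal/mol.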